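In the reactant `CCCN1CC1` a propyl group sits on the nitrogen of a three-membered ring, and the reaction as drawn is `CC[CH2:5][N:6]1C[CH2:1]1>>CC[CH-:5][N+:6]1=[CH:1]C1.[H][H]`. The steps of one class all share one pattern of changing bonds between the same elements; in this step a hydrogen-hydrogen bond forms, two carbon-hydrogen bonds break and a carbon-nitrogen single bond becomes a double bond; the members are steps that start from one molecule, taken from two public data sets and computed anew. Membership goes by the changing bonds and by which of them share an atom, not by what else the molecule bears; the largest member has 7 non-hydrogen atoms. Both reacting carbons are bonded to N6. C5 is the methylene carbon of the propyl group that stands on N6; it bears an ethyl chain and two hydrogens, of which H5 is the one that leaves. C1 is a methylene carbon of the ring, joined to N6 and to the third ring atom, an unlabelled methylene carbon; H1 is one of its two hydrogens. N6 carries three carbon neighbours and no hydrogen. The reactant is a single neutral molecule. In the step the C5-H5 bond breaks, the C1-H1 bond breaks and H5-H1 forms, which gives dihydrogen, `[H][H]`, as one product. The two hydrogens come from two different carbons, with N6 between them. The other product, `CC[CH-:5][N+:6]1=[CH:1]C1`, is drawn with a double bond from N6 to C1 inside the ring, a formal positive charge on N6 and a formal negative charge on C5; C1 now bears one hydrogen, and C5 bears one hydrogen beside its ethyl chain. In this class one molecule passes through the saddle point; its barriers here are measured from the minimum at the reactant end of the path, at B3LYP-D3(BJ)/def2-SVP, gas phase, on that level's own geometries and harmonic frequencies. A barrier with zero-point energy is the electronic barrier plus the change in the energy that vibrations retain at absolute zero. This step's barrier: 79.7 kcal/mol in electronic energy, 73.6 kcal/mol with zero-point energy; the correction is -6.1 kcal/mol. In the 40 steps counted for this class the median correction is -6.0 kcal/mol, four in five from -6.4 kcal/mol to -5.3 kcal/mol; this step's correction lies inside that range. On a further step of the class take 6.0 kcal/mol off the electronic barrier and keep a margin of 0.7 kcal/mol: that held in at least four of five counted steps. The rule's answer for this step is 73.7 kcal/mol, the calculated barrier 73.6 kcal/mol; they part by 0.1 kcal/mol: inside the margin. This step's electronic barrier is better taken from ωB97M-V/def2-TZVP, which on the same geometries gives 88.2 kcal/mol.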